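A student asks: these two molecules can add to each other in four ways, so how high is the barrier on each, and how do the transition states compare?

Good question, and we start with the drawings and with what sits on the reacting atoms. The ring partner is `Cl[C:6]1=[CH:9]C[CH:4]=[CH:1]1`. Chlorine sits on C6, which is double-bonded to C9 and singly bonded to C1, and C1 is double-bonded to C4. The two ends of this diene, C9 and C4, each carry one hydrogen and are linked to each other through a methylene group. C9 is thus the end attached directly to the chlorine-bearing carbon, while C1 lies between C4 and that carbon. The other partner is `C/[N:7]=[CH:5]/C1OCCO1`. Its double bond joins N7, which carries a methyl group, to C5, which carries one hydrogen and a dioxolane ring.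

The fork comes from how these ends can meet. C5 can bond to C9 while N7 bonds to C4, or C5 can bond to C4 while N7 bonds to C9. The first pairing is the meta one, as drawn for the exo case: `Cl[C:6]1=[CH:9]C[CH:4]=[CH:1]1.C/[N:7]=[CH:5]/C1OCCO1>>C[N:7]1[C@@H:4]2C[C@@H:9]([C:6](Cl)=[CH:1]2)[C@@H:5]1C1OCCO1`. The second is the para one: `Cl[C:6]1=[CH:9]C[CH:4]=[CH:1]1.C/[N:7]=[CH:5]/C1OCCO1>>C[N:7]1[C@@H:9]2C[C@@H:4]([CH:1]=[C:6]2Cl)[C@@H:5]1C1OCCO1`. In both pairings two bonds form. In both, C9-C6, C1-C4 and C5-N7 drop to single bonds and C6-C1 rises to a double bond. Each pairing comes in an exo and an endo form, and the products of the two forms differ in the configuration at C5. That gives the exo meta, exo para, endo para and endo meta paths. In each of them the reacting atoms form a ring of six atoms at the transition state.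

What might one foresee from the structures? The forecaster reasoned that C5 would be the electrophilic end of the imine. It thought that the chlorine would act as a weak donor and enlarge the orbital lobe on C9. Pairing C9 with C5 should then be the matched combination, which would be the meta one. The para paths should pair C5 with the less nucleophilic C4 and should put the methyl group on nitrogen beside the chlorine at some expense. The forecaster argued that the dioxolane would gain no orbital reward in an endo position. The endo arrangement should press the dioxolane against the alkene bridge, and in endo meta that bridge would bear the chlorine beside C9. The forecaster expected that exo meta would be lowest, exo para next, endo para third and endo meta highest.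

Now for the energies: unless something else is named, barriers are counted from the separated molecules and given in electronic energy, in the gas phase, at ωB97M-V/def2-TZVP//B3LYP-D3(BJ)/def2-SVP. The blind forecast that the barriers would rise in the order the exo meta path, the exo para path, the endo para path and the endo meta path holds as far as the calculation tells them apart: in rising order of the barrier in electronic energy above the separated molecules at ωB97M-V/def2-TZVP//B3LYP-D3(BJ)/def2-SVP in the gas phase: the exo meta path, 20.2 kcal/mol, and the exo para path, 21.0 kcal/mol, about the same; the endo para path, 23.5 kcal/mol, and the endo meta path, 23.8 kcal/mol, about the same.

Take the two exo paths: the barrier in electronic energy above the separated molecules at ωB97M-V/def2-TZVP//B3LYP-D3(BJ)/def2-SVP in the gas phase of the exo meta path and that of the exo para path lie 0.8 kcal/mol apart, which counts as about the same. The exo meta path and the exo para path lie too close to name a winner. Now set each endo path beside the exo meta path. The barrier in electronic energy above the separated molecules at ωB97M-V/def2-TZVP//B3LYP-D3(BJ)/def2-SVP in the gas phase of the endo para path lies 3.3 kcal/mol above that of the exo meta path. The barrier in electronic energy above the separated molecules at ωB97M-V/def2-TZVP//B3LYP-D3(BJ)/def2-SVP in the gas phase of the endo meta path lies 3.6 kcal/mol above that of the exo meta path.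

What do the transition states look like? A word on the terms used next: bond orders are Wiberg bond orders in the IAO basis and charges are IAO charges, at B3LYP-D3(BJ)/def2-SVP. The transition state is central in all four paths. Start with the exo meta path: on average the two forming bonds stand at 41% of their change in bond order at the transition state of the exo meta path, and its saddle point has a synchronicity of 0.85 at the transition state of the exo meta path. The imine atoms there carry -0.33 e on N7 at the transition state of the exo meta path and -0.03 e on C5. Turn to the exo para path: on average the two forming bonds stand at 42% of their change in bond order at the transition state of the exo para path, and its saddle point has a synchronicity of 0.90 at the transition state of the exo para path. Its imine atoms carry -0.31 e on N7 at the transition state of the exo para path and -0.04 e on C5. On the endo para path, on average the two forming bonds stand at 43% of their change in bond order at the transition state of the endo para path, with a synchronicity of 0.89 at the transition state of the endo para path. The same two atoms carry -0.32 e on N7 at the transition state of the endo para path and -0.03 e on C5. On the endo meta path, on average the two forming bonds stand at 43% of their change in bond order at the transition state of the endo meta path, with a synchronicity of 0.87 at the transition state of the endo meta path. Here the two atoms carry -0.33 e on N7 at the transition state of the endo meta path and -0.03 e on C5.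

Now the products of the four paths. In rising order of the reaction energy in electronic energy between the separate, relaxed molecules of the two sides at ωB97M-V/def2-TZVP//B3LYP-D3(BJ)/def2-SVP in the gas phase: the exo para path, -23.3 kcal/mol, and the exo meta path, -22.9 kcal/mol, about the same; the endo para path, -20.1 kcal/mol, and the endo meta path, -19.5 kcal/mol, about the same. Does the reaction energy go along with the barrier here? Among the four paths, in every pair that differs in both, the lower barrier in electronic energy above the separated molecules at ωB97M-V/def2-TZVP//B3LYP-D3(BJ)/def2-SVP in the gas phase goes with the lower reaction energy between the separate, relaxed molecules of the two sides.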